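Which groups sit on the reacting atoms of `O=[N+]([O-])c1cccc([C:8]([CH:5]=[C:10]=[O:9])=[O:2])c1.C[C:6]#[CH:3]>>C[c:6]1[c:10](=[O:9])[cH:5][c:8](-c2cccc([N+](=O)[O-])c2)[o:2][cH:3]1`?

The step drawn here, read from left to right, is a [4+2] cycloaddition of an alpha-oxoketene with an alkyne to a 4H-pyran-4-one.

What does the alpha-oxoketene `[O:9]=[C:10]=[CH:5][C:8](=[O:2])c1cccc([N+](=O)[O-])c1` bring to the step? Its reacting part is a chain of three carbons. C8 is a ketone carbon, double-bonded to O2, and it bears a phenyl ring with a nitro group in the meta position. C5 bears one hydrogen and is double-bonded to C10. C10 is the ketene carbon, double-bonded to O9.

What does the alkyne `[CH:3]#[C:6]C` bring? C3 and C6 are joined by a triple bond. C3 is the terminal carbon and bears a hydrogen. C6 is the internal carbon and bears a methyl group.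

Which atoms become bonded? O2-C3 forms, between the ketone oxygen and the hydrogen-bearing end of the alkyne. C10-C6 forms, between the ketene carbon and the methyl-bearing end. These are the two new bonds, and no bond between labelled atoms breaks as drawn.

What becomes of the multiple bonds? O2-C8 drops to a single bond. C5-C10 drops to a single bond. C3-C6 drops to a double bond. C8-C5 rises to a double bond.

What stands on the product side? The single molecule `Cc1coc(-c2cccc([N+](=O)[O-])c2)cc1=O` has a six-membered ring with one oxygen atom in it.

The level is B3LYP-D3(BJ)/def2-SVP in the gas phase, for geometries and harmonic frequencies too; each reaction energy is the difference between the separate, relaxed molecules of the two sides: what the product side has, less what the reactant side has; throughout this class two molecules become one; free energies are for ideal gases at 298.15 K, each species at 1 atm. This step has an electronic reaction energy of -62.0 kcal/mol; in free energy it stands at -43.9 kcal/mol: a correction of +18.1 kcal/mol. The entropy term alone comes to +14.0 kcal/mol: the product is one molecule where two moved and turned freely, and that motion is now vibration; the rest of the correction, +4.1 kcal/mol, is zero-point energy and thermal enthalpy. Leaving the class aside and counting all 22,021 computed steps in which two molecules become one, none larger than 28 non-hydrogen atoms, the corrections centre on a median of +18.1 kcal/mol, with four in five between +16.1 kcal/mol and +19.7 kcal/mol; without a class to go by, the estimate is the electronic reaction energy plus 18.1 kcal/mol, give or take 2.0 kcal/mol. That margin comes from the classes counted, most of them cycloadditions, and does not hold for every class: many steps that join two molecules add only about 15 kcal/mol. Set apart as this class, 277 counted steps show a median correction of +18.8 kcal/mol, with +17.5 kcal/mol to +20.1 kcal/mol for four in five; this step lies inside that range. On a further step of the class the estimate of the reaction energy in free energy is its electronic reaction energy plus 18.8 kcal/mol, give or take 1.3 kcal/mol, that range's farthest reach from its median; what the margin covers is the correction's spread, not the error of a reaction energy. For this step the coarser estimate, -43.9 kcal/mol, meets the computed value to the tenth. With the class's median instead, -62.0 kcal/mol plus 18.8 kcal/mol makes -43.2 kcal/mol, 0.7 kcal/mol away from the computed -43.9 kcal/mol, inside the class's margin of 1.3 kcal/mol; the nearer estimate is the coarser one.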